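`C[NH:9][O:6][CH:2](C)O`

Question: how does the carbon C2 of `CNOC(C)O` pass from oxygen to nitrogen to give `C[C@H](O)[N@@H+](C)[O-]`, where on the path does the transition state lie, and how high is the barrier?

Start with the structures as drawn. In the reactant `C[NH:9][O:6][CH:2](C)O` the nitrogen N9 carries a methyl group and a hydrogen and is bonded to the oxygen O6. O6 in turn is bonded to C2, and C2 bears a methyl group, a hydroxyl group and a hydrogen. In the product `C[N@@H+:9]([O-:6])[C@H:2](C)O` the link between N9 and O6 is still there, but C2 now sits on N9. N9 has four substituents and a formal positive charge, and O6 has one bond and a formal negative charge. Two bonds change: C2-N9 forms and C2-O6 breaks. The carbon moves to the neighbouring atom, and reactant and product are isomers.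

From the structures alone, the forecaster reasoned that a charge-separated product without any surrounding medium should lie above the reactant. It concluded that the transition state would therefore be late. The forecaster argued that the hydroxyl group on C2 would take up positive charge as the carbon-oxygen bond lengthens, so that this bond should give way easily. It judged N9 to be a weaker partner in the capture of the carbon, and it expected C2-O6 to change before C2-N9. The forecaster pictured a first phase of stretching and a second phase of closure over one saddle, so the path would run in two stages. For the barrier, the forecaster thought that the charge separation would push the value up and that the hydroxyl group would pull it down again.

Now to the computed path. A convention is needed beforehand: what follows is electronic energy at B3LYP-D3(BJ)/def2-SVP in the gas phase wherever nothing else is named, with each barrier counted from the minimum at the reactant end of the path. A further one concerns the bonds: bond orders are Wiberg bond orders in the IAO basis.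

The place to look is the top of the profile, where C2 stands between its two partners: 46% into the stretch of the path in which the bonds change, the electronic energy at B3LYP-D3(BJ)/def2-SVP in the gas phase stands at 70.2 kcal/mol above the minimum at the reactant end of the path; C2-N9 is 2.01 Å long (bond order 0.33), C2-O6 is 1.99 Å long (0.29). The climb from the reactant end comes out as a barrier of 70.2 kcal/mol in electronic energy above the minimum at the reactant end of the path at B3LYP-D3(BJ)/def2-SVP in the gas phase. A single-point energy on the same geometries gives a barrier of 70.9 kcal/mol in electronic energy above the minimum at the reactant end of the path at ωB97M-V/def2-TZVP//B3LYP-D3(BJ)/def2-SVP in the gas phase. On the height: the blind forecast of 38.0 kcal/mol for the barrier in electronic energy above the minimum at the reactant end of the path at B3LYP-D3(BJ)/def2-SVP in the gas phase lies 32.2 kcal/mol under the calculated value.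

Where does the saddle lie among the bond changes? The blind forecast that the transition state would be late does not hold: judged by how far the bond changes have come, the transition state is central.

Next comes the sequence of the two bonds. C2-O6 is further along than C2-N9 at the transition state. As for which of them moves first along the whole path, the blind forecast that C2-O6 would change before C2-N9 along the path has the numbers leaning in its favour: they put C2-O6 ahead, though not by enough on every measure for a firm call.

Concerning the number of phases, the forecast that the path would run in two stages does not hold: the path runs in one stage.

What remains is the product end, where C2 has arrived on N9 and O6 is left with its bond to nitrogen alone: 100% into the stretch of the path in which the bonds change, the electronic energy at B3LYP-D3(BJ)/def2-SVP in the gas phase stands at 25.7 kcal/mol above the minimum at the reactant end of the path; C2-N9 is 1.70 Å long (bond order 0.75), C2-O6 is 2.33 Å long (0.07).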